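Which bonds are made and broken in `C[Si:8](C)(C)[CH2:2][C:3](CC1CC1)=[O:1]>>C[Si:8](C)(C)[O:1][C:3](CC1CC1)=[CH2:2]`, and what stands on each side of the arrow?

The step drawn here, read from left to right, is a 1,3-shift of a silyl group from carbon to oxygen. Si8-O1 is the new bond on the product side, and Si8-C2 is the bond that is gone.

On the left stands a ketone. Its carbonyl carbon is C3, joined by a double bond to O1. C3 has two carbon neighbours. One is C2, a methylene carbon that bears Si8. The other belongs to a cyclopropylmethyl group. That group is a methylene linked to a cyclopropane ring. Si8 is a silicon with three methyl groups, and C2 is its fourth neighbour.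

On the right stands a silyl enol ether. C2-C3 rises to a double bond, which leaves C2 as a terminal methylene. C3-O1 drops to a single bond. O1 is now an ether oxygen, bonded to C3 and to Si8. C3 is an alkene carbon that bears O1. Both molecules are neutral, with no formal charge on any atom.

Electronic energies in the gas phase are used throughout; both levels are run on one set of geometries, from B3LYP-D3(BJ)/def2-SVP; reaction energies are differences between the reactant and the product, each at its lowest located minimum. At B3LYP-D3(BJ)/def2-SVP this step's reaction energy is -7.6 kcal/mol; at B3LYP-D3(BJ)/def2-TZVP it is -10.0 kcal/mol: the reaction energy shifts by -2.4 kcal/mol. For this class (203 counted steps), shifts run from -3.3 kcal/mol to -1.8 kcal/mol in eight cases of ten, with a median of -2.5 kcal/mol; this step, one of those counted, lies inside that span. Given a further step of the class, the reaction energy at B3LYP-D3(BJ)/def2-TZVP is estimated as the one at B3LYP-D3(BJ)/def2-SVP less 2.5 kcal/mol, with a margin of 0.8 kcal/mol (how far the span above reaches from its median); that margin is on the change of level alone. Worked on this step, -7.6 kcal/mol less 2.5 kcal/mol makes -10.1 kcal/mol, against -10.0 kcal/mol at B3LYP-D3(BJ)/def2-TZVP; the difference, 0.1 kcal/mol, is inside the margin.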